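A: In `c1coc(/[C:1](=[CH:3]\CCC[CH:4]=[CH2:7])[CH:8]=[CH2:2])n1>>c1coc([C:1]2=[CH:8][CH2:2][CH2:7][C@H:4]3CCC[C@@H:3]32)n1` an oxazole ring sits on C1, and C1 also carries C8, which is double-bonded to C2.

B: And C3?

A: C3 is double-bonded to C1 and carries a chain of three methylene groups ending at C4, which is double-bonded to C7. C2 and C7 are both methylene ends.

B: Which bonds change?

A: C3-C4 forms and C2-C7 forms. C1-C8 rises to a double bond. C3-C1 drops to a single bond, C8-C2 drops to a single bond, and C4-C7 drops to a single bond. C1, C8, C2, C7, C4 and C3 make up the new ring, and the chain closes a second ring through C3 and C4. The product holds a six-membered ring fused to a five-membered ring. As drawn, from left to right, this step is an intramolecular Diels-Alder reaction.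

B: How high is the barrier, and how many numbers does this one saddle point carry?

A: Here the level is ωB97M-V/def2-TZVP//B3LYP-D3(BJ)/def2-SVP in the gas phase, energies are told in electronic energy and a barrier is measured from the reactant at its lowest located minimum, save where something else is named. The saddle point, with its trans ring fusion, has a barrier that comes to 24.1 kcal/mol above the reactant at its lowest located minimum, in electronic energy at ωB97M-V/def2-TZVP//B3LYP-D3(BJ)/def2-SVP in the gas phase.

B: Does the kind of energy move that number?

A: The next kind gives a barrier that comes to 24.9 kcal/mol above the reactant at its lowest located minimum, in electronic energy with zero-point energy at ωB97M-V/def2-TZVP//B3LYP-D3(BJ)/def2-SVP in the gas phase. After it comes a barrier that comes to 23.7 kcal/mol above the reactant at its lowest located minimum, in enthalpy at ωB97M-V/def2-TZVP//B3LYP-D3(BJ)/def2-SVP in the gas phase.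

B: And free energy?

A: The free energy of activation is the difference in free energy between the saddle point and the reactant minimum. For this step the calculation has a barrier that comes to 27.1 kcal/mol above the reactant at its lowest located minimum, in free energy (harmonic, 1 atm) at ωB97M-V/def2-TZVP//B3LYP-D3(BJ)/def2-SVP in the gas phase.

B: What of the low modes?

A: Their treatment gives a barrier that comes to 26.6 kcal/mol above the reactant at its lowest located minimum, in free energy (low modes after Grimme, 1 atm) at ωB97M-V/def2-TZVP//B3LYP-D3(BJ)/def2-SVP in the gas phase.

B: The standard state?

A: That change brings a barrier that comes to 27.1 kcal/mol above the reactant at its lowest located minimum, in free energy (harmonic, 1 M) at ωB97M-V/def2-TZVP//B3LYP-D3(BJ)/def2-SVP in the gas phase and a barrier that comes to 26.6 kcal/mol above the reactant at its lowest located minimum, in free energy (low modes after Grimme, 1 M) at ωB97M-V/def2-TZVP//B3LYP-D3(BJ)/def2-SVP in the gas phase.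

B: What do other levels give on the same geometries?

A: Level after level on the same structures (the saddle point and the minima on both sides, from B3LYP-D3(BJ)/def2-SVP), the barrier in electronic energy above the reactant at its lowest located minimum in the gas phase reads 19.6 kcal/mol at B3LYP-D3(BJ)/def2-SVP, 21.8 kcal/mol at M06-2X/6-31G(d), 25.3 kcal/mol at ωB97X-D/def2-TZVP and 24.1 kcal/mol at ωB97M-V/def2-TZVP.

B: And each one beside the level of the geometry?

A: Set against B3LYP-D3(BJ)/def2-SVP, M06-2X/6-31G(d)//B3LYP-D3(BJ)/def2-SVP raises the barrier, counted from the reactant at its lowest located minimum, by 2.2 kcal/mol; both barriers are in electronic energy in the gas phase. Set against B3LYP-D3(BJ)/def2-SVP, ωB97X-D/def2-TZVP//B3LYP-D3(BJ)/def2-SVP raises the barrier, counted from the reactant at its lowest located minimum, by 5.7 kcal/mol; both barriers are in electronic energy in the gas phase.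

B: What happens in a continuum of acetonitrile?

A: The barrier, counted from the reactant at its lowest located minimum, moves by 0.3 kcal/mol on the way from the gas phase into a conductor-like polarizable continuum model of acetonitrile, at B3LYP-D3(BJ)/def2-SVP, in electronic energy: the two values count as about the same. The barrier, counted from the reactant at its lowest located minimum, moves by 0.6 kcal/mol on the way from the gas phase into the SMD (solvation model based on density) continuum model of acetonitrile, at B3LYP-D3(BJ)/def2-SVP, in electronic energy: the two values count as about the same.

B: And toluene?

A: The barrier, counted from the reactant at its lowest located minimum, moves by 0.1 kcal/mol on the way from the gas phase into a conductor-like polarizable continuum model of toluene, at B3LYP-D3(BJ)/def2-SVP, in electronic energy: the two values count as about the same. The barrier, counted from the reactant at its lowest located minimum, moves by 0.3 kcal/mol on the way from the gas phase into the SMD (solvation model based on density) continuum model of toluene, at B3LYP-D3(BJ)/def2-SVP, in electronic energy: the two values count as about the same.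

B: Where does the step lead?

A: The step has a reaction energy of -37.3 kcal/mol between the minima at the two ends of the path, in electronic energy at B3LYP-D3(BJ)/def2-SVP in the gas phase. It also has a reaction energy of -40.6 kcal/mol between the minima at the two ends of the path, in electronic energy at ωB97M-V/def2-TZVP//B3LYP-D3(BJ)/def2-SVP in the gas phase.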